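`CN1C[C:5](C)=[C:8](N)[N:6]=[CH:9]1`

The bonds to be made and broken lie among C5, C8, N6 and C9 in the reaction `CN1C[C:5](C)=[C:8](N)[N:6]=[CH:9]1>>CN1C[C:5]2(C)[CH:9]1[N:6]=[C:8]2N`. The class of this step gathers steps that start from one molecule, drawn from a public data set and recomputed alike, in each of which, as here, a carbon-carbon bond forms, a carbon-nitrogen single bond becomes a double bond, a carbon-carbon double bond becomes a single bond and a carbon-nitrogen double bond becomes a single bond. Of a structure only the changing bonds, and which of them have an atom in common, decide on membership; 10 non-hydrogen atoms is the largest member's size. The reactant is a six-membered ring that holds two nitrogen atoms: a ring nitrogen with a methyl group, a methylene group, C5, C8, N6 and C9. C5 carries a methyl group and the methylene group and is doubly bonded to C8. C8 carries an amino group and is singly bonded to N6, which bears no hydrogen and is doubly bonded to C9. C9 carries one hydrogen and is singly bonded to the methyl-bearing ring nitrogen. C5 and C9 stand opposite each other in the ring, and C5-C9 forms between them. C8-C5 drops to a single bond, C8-N6 rises to a double bond and C9-N6 drops to a single bond. At the saddle point the reacting atoms form a ring of four atoms. The product is bicyclic: two four-membered rings share the new C5-C9 bond, one closed through C8 and N6, the other through the methylene group and the methyl-bearing nitrogen. C5 now has four carbon neighbours, and C9 now bears C5, N6, the ring nitrogen and its hydrogen. Electronic energies in the gas phase, barriers from the minimum at the reactant end of the path; both levels on geometries from B3LYP-D3(BJ)/def2-SVP. +0.4 kcal/mol: by so much this step's barrier moves from B3LYP/def2-SVP, 63.2 kcal/mol, to B3LYP-D3(BJ)/def2-SVP, 63.6 kcal/mol. Its class, 289 steps computed alike, has a median of -0.3 kcal/mol for that change, with eight of ten from -0.8 kcal/mol to +0.1 kcal/mol: this step lies over the upper end of that span. A small median move, -0.3 kcal/mol: what counts on a next step of this class computed alike is the allowance, 0.5 kcal/mol around the barrier at B3LYP/def2-SVP with the median added: it held in eight of ten or more of these steps. With nothing added this step's barriers at B3LYP/def2-SVP and at B3LYP-D3(BJ)/def2-SVP lie 0.4 kcal/mol apart; adding the median gives 62.9 kcal/mol and leaves 0.7 kcal/mol: outside the allowance; on this step the median added makes the miss larger, not smaller. The 289 steps counted include this step.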